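Let us start with what is on the board: `C[C:9](=[O:4])[C:6](c1ccccn1)=[C:8]=[O:2].[CH2:7]=[O:5]>>C[C:9]1=[C:6](c2ccccn2)[C:8](=[O:2])[O:5][CH2:7][O:4]1`. C9 carries a methyl group and the oxygen O4, so it is a ketone carbon. Its neighbour C6 carries a pyridine ring, joined through the ring carbon next to the nitrogen, and stands in a cumulated double bond to C8, which holds O2. The other molecule is formaldehyde, with two hydrogens and O5 on C7.

The step drawn here, read from left to right, is a [4+2] cycloaddition of an alpha-oxoketene with a carbonyl compound to a 1,3-dioxin-4-one.

Reading across the arrow, O4-C7 forms and C8-O5 forms. C7-O5 drops to a single bond. O4-C9 drops to a single bond too, C6-C8 drops to a single bond as well, and C9-C6 rises to a double bond. The product holds a six-membered ring.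

What might we say before any energy goes up? The forecaster reasoned that the ketene carbon would be strongly electrophilic and would take up a lone pair of the formaldehyde oxygen through an empty in-plane orbital. It expected the second bond to close by attack of an enolate-like oxygen on the formaldehyde carbon. The forecaster judged formaldehyde to be the most reactive carbonyl partner possible, and it thought that would keep the barrier down. The forecaster reasoned that conjugation through the pyridine ring should stabilise the reactant, and it expected only a small rise in the barrier from that. For the overall energy, turning the ketene into an ester carbonyl should release energy. Trading the formaldehyde pi bond for two sigma bonds should release more. The forecaster expected a clearly downhill step.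

Now we need energies, and one convention comes first: barriers are counted from the separated molecules; unless something else is named they are given in electronic energy, in the gas phase, at ωB97M-V/def2-TZVP//B3LYP-D3(BJ)/def2-SVP. For this step the calculation arrives at a barrier in electronic energy above the separated molecules at ωB97M-V/def2-TZVP//B3LYP-D3(BJ)/def2-SVP in the gas phase that comes to 8.1 kcal/mol. The blind forecast of 12.0 kcal/mol for the barrier in electronic energy above the separated molecules at ωB97M-V/def2-TZVP//B3LYP-D3(BJ)/def2-SVP in the gas phase was 3.9 kcal/mol too high.

Let us leave the structures alone and walk along the levels: with the saddle point and the minima on both sides kept as optimised at B3LYP-D3(BJ)/def2-SVP, the barrier in electronic energy above the separated molecules in the gas phase comes to 4.7 kcal/mol at B3LYP-D3(BJ)/def2-SVP, 9.1 kcal/mol at B3LYP/6-31G(d), 7.5 kcal/mol at B3LYP-D3(BJ)/def2-TZVP, 7.0 kcal/mol at PBE0-D3(BJ)/def2-TZVP and 8.1 kcal/mol at ωB97M-V/def2-TZVP. Each of these can be set against the level of the geometry. In electronic energy in the gas phase, the change from B3LYP-D3(BJ)/def2-SVP to B3LYP/6-31G(d)//B3LYP-D3(BJ)/def2-SVP raises the barrier, counted from the separated molecules, by 4.4 kcal/mol. Next, in electronic energy in the gas phase, the change from B3LYP-D3(BJ)/def2-SVP to B3LYP-D3(BJ)/def2-TZVP//B3LYP-D3(BJ)/def2-SVP raises the barrier, counted from the separated molecules, by 2.8 kcal/mol. Likewise, in electronic energy in the gas phase, the change from B3LYP-D3(BJ)/def2-SVP to PBE0-D3(BJ)/def2-TZVP//B3LYP-D3(BJ)/def2-SVP raises the barrier, counted from the separated molecules, by 2.3 kcal/mol.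

Where does the step lead? We write down a reaction energy of -32.4 kcal/mol in electronic energy between the minima at the two ends of the path at B3LYP-D3(BJ)/def2-SVP in the gas phase. We add a reaction energy of -31.4 kcal/mol in electronic energy between the minima at the two ends of the path at ωB97M-V/def2-TZVP//B3LYP-D3(BJ)/def2-SVP in the gas phase. The board also gets a reaction energy of -33.6 kcal/mol in electronic energy between the separate, relaxed molecules of the two sides at ωB97M-V/def2-TZVP//B3LYP-D3(BJ)/def2-SVP in the gas phase. The blind forecast of -28.0 kcal/mol for the reaction energy in electronic energy between the separate, relaxed molecules of the two sides at ωB97M-V/def2-TZVP//B3LYP-D3(BJ)/def2-SVP in the gas phase was 5.6 kcal/mol too high.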